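The forecaster saw two structures, the bonds that change, the level and the medium, and it saw no number from any calculation. The step as drawn is this: `C=C/[CH:4]=[N+:5](\C)[CH2-:7].c1cncc([C:1]#[CH:9])c1>>C=C[C@H:4]1[N:5](C)[CH2:7][CH:9]=[C:1]1c1cccnc1`. As drawn, from left to right, this step is a 1,3-dipolar cycloaddition of an azomethine ylide to an alkyne. Here partner A is `C=C/[CH:4]=[N+:5](/[CH2-:7])C`, which bears C4, N5 and C7, and partner B is `[CH:9]#[C:1]c1cccnc1`, which bears C1 and C9.

What do the drawings show? In partner A, C4 carries the vinyl group and is doubly bonded to N5, which carries the methyl group and a positive charge. C7 is a methylene end with a formal negative charge. In partner B, C1 carries the pyridine ring, and C9 is the terminal carbon with its hydrogen. The new bonds are C4-C1 and C7-C9, and with them a five-membered ring closes through C4, N5, C7, C9 and C1. C4-N5 drops to a single bond, and C1-C9 goes from a triple to a double bond.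

How high should the climb be? The forecaster reasoned that the pyridine ring would lower the acceptor orbital of the alkyne. It argued that this should help the ylide as a strong donor. It then guessed a figure for the barrier in free energy.

How far apart should the reacting carbons stand at the transition state? The forecaster reasoned that the two ends of the ylide differ. It thought that C7, a bare methylene carbon, would carry the greater nucleophilic character. It expected the vinyl group on C4 to spread the charge at that end and to stand in the way of attack. The forecaster reasoned that attack at C9 would leave charge on C1, where the pyridine ring could stabilise it. The forecaster concluded that C4-C1 should be the longer of the two contacts.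

Where on the path should the transition state lie? The forecaster judged the step strongly exothermic, since a high-energy ylide gives two new sigma bonds. It expected an early transition state with long forming bonds.

Now to the calculation. It locates a saddle point with a single imaginary frequency of 235i cm-1, and the path has a single stage.

How high is the climb? For the energies from here on, unless the sentence names something else, read every energy as free energy (harmonic, 1 M) at B3LYP-D3(BJ)/def2-TZVP on geometries from B3LYP-D3(BJ)/def2-SVP in the gas phase and every barrier as measured from the complex of the two partners. The calculation gives a barrier that comes to 4.9 kcal/mol in free energy (harmonic, 1 M) above the complex of the two partners at B3LYP-D3(BJ)/def2-TZVP//B3LYP-D3(BJ)/def2-SVP in the gas phase. The blind forecast of 15.0 kcal/mol for the barrier in free energy (harmonic, 1 M) above the complex of the two partners at B3LYP-D3(BJ)/def2-TZVP//B3LYP-D3(BJ)/def2-SVP in the gas phase lies 10.1 kcal/mol over the calculated value. The full step carries a -57.0 kcal/mol reaction energy in free energy (harmonic, 1 M) between the minima at the two ends of the path at B3LYP-D3(BJ)/def2-TZVP//B3LYP-D3(BJ)/def2-SVP in the gas phase.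

What does reaching the saddle point ask of each partner? Partner A needs 2.9 kcal/mol of electronic energy to distort partner A into its transition-state shape at B3LYP-D3(BJ)/def2-SVP in the gas phase. Partner B needs 3.9 kcal/mol of electronic energy to distort partner B into its transition-state shape at B3LYP-D3(BJ)/def2-SVP in the gas phase. Against these stands an electronic interaction energy of -12.6 kcal/mol between the two distorted partners at the transition state at B3LYP-D3(BJ)/def2-SVP in the gas phase.

How do the frontier orbitals line up? On one side stand the HOMO of partner A at -4.2 eV at B3LYP-D3(BJ)/def2-SVP and the LUMO of partner B at -1.5 eV at B3LYP-D3(BJ)/def2-SVP. On the other stand the HOMO of partner B at -6.9 eV at B3LYP-D3(BJ)/def2-SVP and the LUMO of partner A at -0.9 eV at B3LYP-D3(BJ)/def2-SVP. Set side by side, the gap from the HOMO of partner A to the LUMO of partner B at B3LYP-D3(BJ)/def2-SVP, 2.7 eV, is smaller than the gap from the HOMO of partner B to the LUMO of partner A at B3LYP-D3(BJ)/def2-SVP, 6.0 eV.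

How long are the forming bonds at the saddle point? The optimised structure has a C7-C9 distance of 2.41 Å at the transition state. The forecast of 2.20 Å for C7-C9 is 0.21 Å shorter than the calculated value. The finished ring then has a C7-C9 distance of 1.50 Å at the product end of the path. The other new bond stands at a C4-C1 distance of 2.84 Å at the transition state. The forecast of 2.45 Å for C4-C1 is 0.39 Å shorter than the calculated value. In the finished ring, the calculation has a C4-C1 distance of 1.53 Å at the product end of the path.

How far have the bonds come by this point? For this question, the bond orders are of Wiberg's kind, in the IAO basis and the charges are IAO charges, at B3LYP-D3(BJ)/def2-SVP. Of the two new bonds, the bond order of C4-C1 at the transition state, 0.09, is smaller than that of C7-C9, 0.23. In terms of the whole change, C7-C9 has covered 18% of the way to its product bond order at the transition state, and C4-C1 has covered 7% of the way to its product bond order. Across the pair, on average the two forming bonds stand at 13% of their change in bond order. The bonds already present in the partners show a C4-N5 bond order of 1.31, an N5-C7 bond order of 1.33 and a C1-C9 bond order of 2.60.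

Has charge moved between the partners? At this point partner A has given up 0.16 e of charge at the transition state, and partner B has taken up 0.16 e of charge at the transition state.

What does the motion over the saddle point look like? C7-C9 makes up 91% of the stretching of the two forming bonds in the imaginary mode, and C4-C1 makes up 9% of the stretching of the two forming bonds in the imaginary mode. The pair of new bonds comes with a synchronicity of 0.56 at the transition state.

The blind forecast that the transition state would be early holds: the transition state is early. For steps of this kind the more reliable ωB97M-V/def2-TZVP puts the reaction energy about 11 kcal/mol lower than B3LYP-D3(BJ)/def2-TZVP does, which would make it about -68 kcal/mol in free energy for this step.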